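Anyone planning this coupling starts by looking at what sits around the reacting carbons. In `COC=[C:2]=[O:5]` the ketene carbon C2 carries the oxygen O5, and its neighbour bears a methoxy group and a hydrogen. In `C[C:9](F)=[C:6]=O` the ketene carbon C6 carries its own oxygen, and its neighbour C9 bears a methyl group and a fluorine.

As drawn, from left to right, this step is a [2+2] cycloaddition of two ketenes to a 4-alkylidene beta-lactone (the diketene type).

The product `CO/C=[C:2]1/[O:5][C:6](=O)[C@@:9]1(C)F` has a four-membered ring. C9-C2 is a new bond, and C6-O5 is a new bond. C9-C6 drops to a single bond, and C2-O5 drops to a single bond. The oxygen on C6 stays outside the ring as a carbonyl oxygen, and the carbon with the methoxy group stays outside it too, double-bonded to C2.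

How high is the climb from the two ketenes to the saddle point between them and this ring? Where does the count start, and does the answer change with the method or with a solvent?

Barriers are counted from the separated molecules; unless something else is named they are given in electronic energy, in the gas phase, at ωB97M-V/def2-TZVP//B3LYP-D3(BJ)/def2-SVP. For this step the calculation arrives at a barrier of 10.4 kcal/mol in electronic energy above the separated molecules at ωB97M-V/def2-TZVP//B3LYP-D3(BJ)/def2-SVP in the gas phase.

That count starts from two molecules that have not met. What if the count starts with the two partners already side by side? The same saddle point also carries a barrier of 14.9 kcal/mol in electronic energy above the complex of the two partners at ωB97M-V/def2-TZVP//B3LYP-D3(BJ)/def2-SVP in the gas phase.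

How far apart do the two zeros lie with the method that produced the structures? Counted from the complex of the two partners the barrier in electronic energy at B3LYP-D3(BJ)/def2-SVP in the gas phase is 7.1 kcal/mol higher than counted from the separated molecules. Keep basis-set superposition in mind: with a double-zeta basis, partners that sit close use each other's basis functions, so the complex and the saddle point both come out a few kcal/mol too low relative to the separated molecules.

Now keep the structures and change only the method. In the calculation, keeping the structures of the saddle point and of the minima on both sides as B3LYP-D3(BJ)/def2-SVP gave them, the barrier in electronic energy above the separated molecules in the gas phase is 7.6 kcal/mol at B3LYP-D3(BJ)/def2-SVP, 6.2 kcal/mol at B3LYP-D3(BJ)/6-31G(d), 11.2 kcal/mol at M06-2X/def2-TZVP, 10.0 kcal/mol at ωB97X-D/def2-SVP and 10.4 kcal/mol at ωB97M-V/def2-TZVP.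

Each of the other methods can also be read against the method that made the geometries. Going from B3LYP-D3(BJ)/def2-SVP to B3LYP-D3(BJ)/6-31G(d)//B3LYP-D3(BJ)/def2-SVP, in electronic energy in the gas phase, lowers the barrier, counted from the separated molecules, by 1.4 kcal/mol. Likewise, going from B3LYP-D3(BJ)/def2-SVP to M06-2X/def2-TZVP//B3LYP-D3(BJ)/def2-SVP, in electronic energy in the gas phase, raises the barrier, counted from the separated molecules, by 3.6 kcal/mol. The third comparison runs the same way: going from B3LYP-D3(BJ)/def2-SVP to ωB97X-D/def2-SVP//B3LYP-D3(BJ)/def2-SVP, in electronic energy in the gas phase, raises the barrier, counted from the separated molecules, by 2.4 kcal/mol.

Last comes the solvent, a question every bench chemist asks. The calculation treats two solvents, each with two continuum models. Starting with the first solvent, going from the gas phase to a conductor-like polarizable continuum model of acetonitrile at B3LYP-D3(BJ)/def2-SVP, in electronic energy, moves the barrier, counted from the separated molecules, by 0.9 kcal/mol, which counts as about the same. With its second model, going from the gas phase to the SMD (solvation model based on density) continuum model of acetonitrile at B3LYP-D3(BJ)/def2-SVP, in electronic energy, lowers the barrier, counted from the separated molecules, by 1.3 kcal/mol. Turning to the other solvent, going from the gas phase to a conductor-like polarizable continuum model of toluene at B3LYP-D3(BJ)/def2-SVP, in electronic energy, moves the barrier, counted from the separated molecules, by 0.5 kcal/mol, which counts as about the same. With the second model of that solvent, going from the gas phase to the SMD (solvation model based on density) continuum model of toluene at B3LYP-D3(BJ)/def2-SVP, in electronic energy, moves the barrier, counted from the separated molecules, by 0.4 kcal/mol, which counts as about the same.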